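`[CH2:5]=[N+:3]=[N-:7].CS[C:8](C)=[CH2:9]`

Five atoms carry every change in this step: C5, N3 and N7 of `[CH2:5]=[N+:3]=[N-:7]`, and C8 and C9 of `CS[C:8](C)=[CH2:9]`, which at the saddle point form a ring of five reacting atoms. C5-C8 forms and N7-C9 forms. C8-C9, drawn as a double bond in the alkene, drops to a single bond in `CS[C@:8]1(C)[CH2:5][N:3]=[N:7][CH2:9]1`. C5-N3 likewise drops to a single bond. C8 bears both the methyl group and the methylthio group, and in the product it is bonded to C5; the unsubstituted C9 is bonded to the terminal nitrogen N7.

The saddle point and the minima on both sides were optimised at B3LYP-D3(BJ)/def2-SVP, and every other level treated below is a single point on those geometries. What this case can show is limited to these levels and this one saddle point. How does the barrier differ when another level is applied to the same structures? What does the dispersion term contribute? A convention comes before any energy: barriers are counted from the separated molecules; unless something else is named they are given in electronic energy, in the gas phase, at B3LYP-D3(BJ)/def2-SVP.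

The shifts are taken from the geometry's own level. With the basis set kept and the correction examined alone, at B3LYP-D3(BJ)/def2-SVP, in electronic energy, the D3(BJ) dispersion term lowers the barrier, counted from the separated molecules, by 6.9 kcal/mol. With the basis set exchanged, going from B3LYP-D3(BJ)/def2-SVP to B3LYP-D3(BJ)/6-31G(d)//B3LYP-D3(BJ)/def2-SVP, in electronic energy in the gas phase, lowers the barrier, counted from the separated molecules, by 1.9 kcal/mol. For the remaining level, going from B3LYP-D3(BJ)/def2-SVP to ωB97X-D/def2-TZVP//B3LYP-D3(BJ)/def2-SVP, in electronic energy in the gas phase, raises the barrier, counted from the separated molecules, by 6.1 kcal/mol.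

The barriers themselves come next, beginning with the reference value, a barrier in electronic energy above the separated molecules at B3LYP-D3(BJ)/def2-SVP in the gas phase that comes to 14.4 kcal/mol. Leaving out the dispersion term gives a barrier in electronic energy above the separated molecules at B3LYP/def2-SVP//B3LYP-D3(BJ)/def2-SVP in the gas phase that comes to 21.3 kcal/mol. The single point in the other basis set yields a barrier in electronic energy above the separated molecules at B3LYP-D3(BJ)/6-31G(d)//B3LYP-D3(BJ)/def2-SVP in the gas phase that comes to 12.4 kcal/mol. The fourth calculation returns a barrier in electronic energy above the separated molecules at ωB97X-D/def2-TZVP//B3LYP-D3(BJ)/def2-SVP in the gas phase that comes to 20.5 kcal/mol.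

The reaction energies are given in the same order of levels. The geometry's own level has a reaction energy in electronic energy between the separate, relaxed molecules of the two sides at B3LYP-D3(BJ)/def2-SVP in the gas phase that comes to -30.9 kcal/mol. The calculation lacking the dispersion term has a reaction energy in electronic energy between the separate, relaxed molecules of the two sides at B3LYP/def2-SVP//B3LYP-D3(BJ)/def2-SVP in the gas phase that comes to -24.4 kcal/mol. Then come a reaction energy in electronic energy between the separate, relaxed molecules of the two sides at B3LYP-D3(BJ)/6-31G(d)//B3LYP-D3(BJ)/def2-SVP in the gas phase that comes to -35.4 kcal/mol and, as the closing entry, a reaction energy in electronic energy between the separate, relaxed molecules of the two sides at ωB97X-D/def2-TZVP//B3LYP-D3(BJ)/def2-SVP in the gas phase that comes to -33.7 kcal/mol.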